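The bonds to make and break come straight off the drawing, `C/[N:1]=[C:2](\c1ccc(Br)cc1)[O:7][C:5](C)=O>>C[N:1]([C:2](c1ccc(Br)cc1)=[O:7])[C:5](C)=O`: N1-C5 forms and O7-C5 breaks. I read a scheme like this the way I read any other, atom by atom along the left-hand side. N1 carries a methyl group and is joined by a double bond to C2. C2 carries the bromophenyl ring and a single bond to O7. O7 is joined in turn to C5, the carbonyl carbon of an acetyl group, which has its own methyl group and its own carbon-oxygen double bond. So the labelled atoms run in an open chain: N1, C2, O7, C5.

C5 starts on O7 and ends on N1, so the acetyl group changes its address from oxygen to nitrogen. Nothing is added and nothing leaves: both sides hold the same atoms, so this is a rearrangement of one molecule. Two further bonds have to answer to that shift. C2-O7 rises to a double bond, which makes a new carbonyl group beside the bromophenyl ring. C2-N1 drops to a single bond, and N1 ends up with three single bonds to carbon: the methyl carbon, C2 and C5.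

On the right-hand side, then, one nitrogen carries two carbonyl carbons and a methyl group. C2 keeps its three neighbours, the ring carbon, N1 and O7, and C5 keeps its methyl group and its oxygen while trading O7 for N1. O7 goes from two neighbours to one. The bromine, the ring and both methyl groups are drawn alike on the two sides, and neither side bears a formal charge.

How high is the barrier for handing C5 from O7 to N1?

Energies are electronic, at B3LYP-D3(BJ)/def2-SVP; the barrier is counted from the minimum at the reactant end of the path; each number in a solvent rests on single points at the gas-phase geometries and is set against the gas phase; 0.5 kcal/mol or less counts as about the same. For this step the calculation finds a barrier of 15.4 kcal/mol in the gas phase. For acetonitrile, the conductor-like model lowers the barrier by 0.7 kcal/mol; SMD lowers it by 1.1 kcal/mol. For toluene, the conductor-like model lowers the barrier by 0.4 kcal/mol; SMD lowers it by 1.1 kcal/mol: the first counts as about the same as in the gas phase. Between the two solvents in the conductor-like model the barrier differs by 0.3 kcal/mol, which counts as about the same. By charge is meant the IAO charge. The labelled atoms are, as drawn, the methyl-bearing nitrogen N1, the ring-bearing carbon C2, the oxygen O7 and the acetyl carbon C5: at them N1-C5 forms, O7-C5 breaks, C2-O7 rises to a double bond and C2-N1 drops to a single bond. The labelled atoms bear about as much charge, whatever its sign, at the transition state as at the reactant end of the path. In every 100 steps computed alike whose labelled atoms bear about as much charge, signs aside, at the transition state, acetonitrile in the conductor-like model lowers the barrier in 46, raises it in 18 and leaves it about the same in 36: this step belongs to the 46 with the lower barrier; in SMD acetonitrile lowers this step's barrier.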